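Two groups catch the eye in the step as drawn: `FC(F)(F)[C:4]([C@H:5](F)[CH2:9][CH:1]=[CH2:2])=[CH2:3]>>FC(F)(F)/[C:4](=[CH:5]/F)[CH2:3][CH2:2][CH:1]=[CH2:9]`. A fluorine sits on C5, and C5 is joined to both C9 and C4. A trifluoromethyl group sits on C4, which also carries the methylene end C3 through a double bond. The other double bond runs between C1 and C2, with C1 joined to C9. Reading across the arrow, C9-C5 breaks and C2-C3 forms. C1-C9 rises to a double bond, and C5-C4 rises to a double bond. C2-C1 drops to a single bond, and C4-C3 drops to a single bond. The fluorine now stands on a doubly bound carbon.

As drawn, from left to right, this step is a Cope rearrangement.

The reacting atoms form a ring of six atoms at the transition state, in a chair.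

From the structures one would expect the fluorine on C5 to help the breaking bond stretch. The forecaster reasoned that the fluorine would also gain a stronger bond to carbon in the product. The forecaster judged that the trifluoromethyl group on C4 would add only mild help. These effects should put the barrier below that of the parent diene without these groups. For the overall step, the forecaster reasoned that the product would gain a double bond with more groups on it and a stronger carbon-fluorine bond. The step should then run clearly downhill.

Now for the height of the climb. For what comes next, energies are given in electronic energy at ωB97M-V/def2-TZVP//B3LYP-D3(BJ)/def2-SVP in the gas phase and a barrier is counted from the reactant at its lowest located minimum, unless something else is named. The calculation puts this saddle point at a 35.0 kcal/mol barrier at ωB97M-V/def2-TZVP//B3LYP-D3(BJ)/def2-SVP in the gas phase, in electronic energy, above the reactant at its lowest located minimum. The blind forecast of 31.0 kcal/mol for the barrier in electronic energy above the reactant at its lowest located minimum at ωB97M-V/def2-TZVP//B3LYP-D3(BJ)/def2-SVP in the gas phase proved 4.0 kcal/mol too low.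

A synthetic chemist will meet other figures for the same saddle point, so it pays to walk through them. The first one along is a 34.7 kcal/mol barrier at ωB97M-V/def2-TZVP//B3LYP-D3(BJ)/def2-SVP in the gas phase, in electronic energy with zero-point energy, above the reactant at its lowest located minimum. Then comes a 33.9 kcal/mol barrier at ωB97M-V/def2-TZVP//B3LYP-D3(BJ)/def2-SVP in the gas phase, in enthalpy, above the reactant at its lowest located minimum.

The free energy of activation is the difference in free energy between the transition state and the reactant, the quantity that governs the rate of a step.

The calculation has a 36.3 kcal/mol barrier at ωB97M-V/def2-TZVP//B3LYP-D3(BJ)/def2-SVP in the gas phase, in free energy (harmonic, 1 atm), above the reactant at its lowest located minimum. Beside it stands a 35.7 kcal/mol barrier at ωB97M-V/def2-TZVP//B3LYP-D3(BJ)/def2-SVP in the gas phase, in free energy (low modes after Grimme, 1 atm), above the reactant at its lowest located minimum. The standard state is the remaining setting, with a 36.3 kcal/mol barrier at ωB97M-V/def2-TZVP//B3LYP-D3(BJ)/def2-SVP in the gas phase, in free energy (harmonic, 1 M), above the reactant at its lowest located minimum. Its partner is a 35.7 kcal/mol barrier at ωB97M-V/def2-TZVP//B3LYP-D3(BJ)/def2-SVP in the gas phase, in free energy (low modes after Grimme, 1 M), above the reactant at its lowest located minimum.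

That leaves where the step ends up. The calculation finds a 0.0 kcal/mol reaction energy at ωB97M-V/def2-TZVP//B3LYP-D3(BJ)/def2-SVP in the gas phase, in electronic energy, between the minima at the two ends of the path. It also finds a 0.0 kcal/mol reaction energy at ωB97M-V/def2-TZVP//B3LYP-D3(BJ)/def2-SVP in the gas phase, in electronic energy, between the reactant and the product, each at its lowest located minimum. The geometry method gives a -0.8 kcal/mol reaction energy at B3LYP-D3(BJ)/def2-SVP in the gas phase, in electronic energy, between the minima at the two ends of the path. The blind forecast of -7.0 kcal/mol for the reaction energy in electronic energy between the reactant and the product, each at its lowest located minimum at ωB97M-V/def2-TZVP//B3LYP-D3(BJ)/def2-SVP in the gas phase proved 7.0 kcal/mol too low.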